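Notes on one ring and two ways to close it. Both paths start from the same pair of molecules: the azide `Fc1ccc([N:9]=[N+:6]=[N-:4])cc1` and the alkene `COB(OC)[CH:3]=[CH2:7]`. In the azide the three nitrogens form a chain. N9 carries the fluorophenyl ring, N6 is the middle atom with the formal plus charge, and N4 is the terminal nitrogen with the formal minus charge. In the alkene, C3 is the substituted carbon, carrying boron with its two methoxy groups, and C7 is the methylene end.

Each path forms two bonds, both between carbon and nitrogen, and closes a five-membered ring of C3, C7, N4, N6 and N9. In both products C3-C7 drops to a single bond and N9-N6 drops to a single bond. The double bond of the new ring lies between N4 and N6.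

The fork is which carbon goes to which nitrogen. One path, the substituted carbon at terminal nitrogen path, runs `Fc1ccc([N:9]=[N+:6]=[N-:4])cc1.COB(OC)[CH:3]=[CH2:7]>>COB(OC)[C@@H:3]1[N:4]=[N:6][N:9](c2ccc(F)cc2)[CH2:7]1`. Here N4-C3 forms and N9-C7 forms. The other, the substituted carbon at substituted nitrogen path, runs `Fc1ccc([N:9]=[N+:6]=[N-:4])cc1.COB(OC)[CH:3]=[CH2:7]>>COB(OC)[C@@H:3]1[N:9](c2ccc(F)cc2)[N:6]=[N:4][CH2:7]1`. Here N9-C3 forms and N4-C7 forms.

Worth writing out the two rings for later. In `COB(OC)[C@H:3]1[CH2:7][N:9](c2ccc(F)cc2)[N:6]=[N:4]1` the ring goes C3, N4, N6, N9, C7 and back to C3. In `COB(OC)[C@H:3]1[CH2:7][N:4]=[N:6][N:9]1c1ccc(F)cc1` it goes C3, N9, N6, N4, C7 and back to C3. So N9, with its fluorophenyl ring, has C7 as a neighbour in one product and C3 in the other.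

Open questions: How far has each new bond come at each transition state? How high is each barrier? Which path has the lower one, and by how much? Where do the two transition states differ, in timing, in position along the path, in charge? And do the two products differ in reaction energy?

At each transition state the reacting atoms form a ring of five atoms. The bond orders are of Wiberg's kind, in the IAO basis and the charges are IAO charges, at B3LYP-D3(BJ)/def2-SVP. Start with C3 meeting N4. N9-C7 stands at 36% of its change in bond order at the transition state of the substituted carbon at terminal nitrogen path, and N4-C3 stands at 33% of its change in bond order. Now swap the partners, with C3 meeting N9. N9-C3 stands at 31% of its change in bond order at the transition state of the substituted carbon at substituted nitrogen path, and N4-C7 stands at 42% of its change in bond order.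

Now the heights of the two saddle points. The setting, unless another is named: electronic energy, ωB97M-V/def2-TZVP//B3LYP-D3(BJ)/def2-SVP, the gas phase, with a barrier measured from the separated molecules. In the calculation, going from the substituted carbon at substituted nitrogen path to the substituted carbon at terminal nitrogen path lowers the barrier in electronic energy above the separated molecules at ωB97M-V/def2-TZVP//B3LYP-D3(BJ)/def2-SVP in the gas phase by 1.3 kcal/mol, from 16.3 kcal/mol to 15.0 kcal/mol. The substituted carbon at terminal nitrogen path is favoured over the substituted carbon at substituted nitrogen path, of the paths computed.

On to how the two transition states compare. On timing, N9-C7 and N4-C3 are about equally far along at the transition state of the substituted carbon at terminal nitrogen path. As for position along the path, the transition state is early in both paths.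

Now the charges, nitrogens to begin with. Here the two paths are about the same in the charge on N9 and the charge on N4, all at the transition state. The two alkene carbons come next, path by path, C3 and then C7 each time. The calculation has a charge of -0.30 e on C3 at the transition state of the substituted carbon at terminal nitrogen path and a charge of -0.20 e on C7. The rival pairing comes to a charge of -0.24 e on C3 at the transition state of the substituted carbon at substituted nitrogen path and a charge of -0.26 e on C7.

What about the two products? Here the reaction energy in electronic energy between the separate, relaxed molecules of the two sides at ωB97M-V/def2-TZVP//B3LYP-D3(BJ)/def2-SVP in the gas phase on the substituted carbon at substituted nitrogen path, -30.4 kcal/mol, and that on the substituted carbon at terminal nitrogen path, -30.6 kcal/mol, are about the same.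

A final look at the two barriers. The barrier in electronic energy above the separated molecules at B3LYP-D3(BJ)/def2-SVP in the gas phase on the substituted carbon at substituted nitrogen path, 9.0 kcal/mol, and that on the substituted carbon at terminal nitrogen path, 8.8 kcal/mol, are about the same.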